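`CO[c:3]1[cH:9][cH:4]oc(=O)[cH:1]1.C[C:6]#[C:5]C(F)(F)F>>CO[C:3]1=[CH:9][C@H:4]2OC(=O)[C@@H:1]1[C:6](C)=[C:5]2C(F)(F)F`

`CO[c:3]1[cH:9][cH:4]oc(=O)[cH:1]1.C[C:6]#[C:5]Br>>CO[C:3]1=[CH:9][C@H:4]2OC(=O)[C@@H:1]1[C:6](C)=[C:5]2Br`

Taken from left to right as drawn, the one reaction is a Diels-Alder reaction of a 2-pyrone with an alkyne and so is the other.

Common to the trifluoromethyl member and the bromo member is the pyrone on the left-hand side, `CO[c:3]1[cH:9][cH:4]oc(=O)[cH:1]1`, a six-membered ring of five carbon atoms and one oxygen atom, with a carbonyl group in the ring and a methoxy group on C3. Its partner on that side is an alkyne with a methyl group on C6: `CC#CC(F)(F)F` in the trifluoromethyl member, `CC#CBr` in the bromo member. The right-hand side holds one molecule in each case, `COC1=C[C@H]2OC(=O)[C@@H]1C(C)=C2C(F)(F)F` for the trifluoromethyl member and `COC1=C[C@H]2OC(=O)[C@@H]1C(C)=C2Br` for the bromo member.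

Two bonds form in both reactions, C1-C6 and C4-C5. C1 stands next to the carbonyl carbon and C4 next to the ring oxygen. No pair of bonded atoms comes apart. C3-C9 rises to a double bond, C1-C3 drops to a single bond, C9-C4 drops to a single bond, and C6-C5, a triple bond on the left-hand side, is a double bond on the right-hand side. C1 and C4 are the bridgeheads of the bicyclic product, linked by three bridges: the carbonyl carbon with the ring oxygen, C3 with C9, and C6 with C5.

The one changed group is the trifluoromethyl group in one member and the bromo group in the other. On the left-hand side it sits on the alkyne carbon C5, an atom whose bonds change. On the right-hand side it is still on C5, which is now bonded to the bridgehead C4 and doubly bonded to C6.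

Gas phase and electronic energy are common to the four reaction energies; one definition serves both members: right-hand side less left-hand side, taken between the separate, relaxed molecules of the two sides; at neither level is a structure relaxed again: reactants and products stand as optimised at B3LYP-D3(BJ)/def2-SVP; lower means more negative or less positive, and a lower member is named only where the two differ by more than 1.0 kcal/mol.

At M06-2X/def2-TZVP the reaction energy of the trifluoromethyl member is -34.4 kcal/mol and that of the bromo member -35.9 kcal/mol; the two differ by 1.5 kcal/mol, with the bromo member the lower.

The trifluoromethyl member has a reaction energy of -39.7 kcal/mol at ωB97M-V/def2-TZVP, the bromo member one of -41.8 kcal/mol, so that the bromo member lies 2.1 kcal/mol lower.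

The difference, the bromo member's reaction energy less the trifluoromethyl member's, is what a formal exchange would cost or give: the bromo member's reaction forwards together with the trifluoromethyl member's backwards.

On going from M06-2X/def2-TZVP to ωB97M-V/def2-TZVP the reaction energy of the trifluoromethyl member shifts by -5.3 kcal/mol, the one of the bromo member by -5.9 kcal/mol; with its sign, the difference is -1.5 kcal/mol before and -2.1 kcal/mol after the change, 0.6 kcal/mol apart.

For 533 pairs from 315 reactions of the class, the median shift of a reaction energy is 4.8 kcal/mol in size, the median change of a difference 0.5 kcal/mol; eight in ten differences change by 0.8 kcal/mol or less; a lower member is named at M06-2X/def2-TZVP in 421 pairs; at ωB97M-V/def2-TZVP that member stays lower in 389, gives way in none, and the call is too close in 32; that count includes this pair.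

For one more pair from the class, the difference at M06-2X/def2-TZVP is kept as the estimate at ωB97M-V/def2-TZVP, with 0.8 kcal/mol either way covering eight cases out of ten; the lower member stays the lower in 389 of 421 pairs that can be ranked; the 0.5 kcal/mol of a difference compares with 4.8 kcal/mol for a reaction energy on its own: at least double; the counts compare one setting with the other and give no verdict on either level.

Carried over unchanged, this pair's difference would be off by 0.6 kcal/mol, within the 0.8 kcal/mol allowed; and the bromo member keeps the lower reaction energy from M06-2X/def2-TZVP to ωB97M-V/def2-TZVP.

How often such an estimate holds was counted on some computed cases of the class; for further cases it may hold less often.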